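The forecaster saw the drawn structures and the list of bonds that change, and it saw no number of the calculation: no energy, no length, no bond order. What it saw is this reaction: `[CH2:8]=[O+:5][O-:4].CCCC[OH:6]>>CCCC[O:6][CH2:8][O:5][OH:4]`. As drawn, from left to right, this step is a gas-phase addition of the O-H bond of a single water or alcohol molecule across a carbonyl oxide. Partner A is `[CH2:8]=[O+:5][O-:4]`, which bears O4, O5 and C8, and partner B is `CCCC[OH:6]`, which bears O6 and H6. In partner A, C8 is double-bonded to O5, O5 carries a formal positive charge and O4 a formal negative charge. In partner B, O6 bears H6 and a butyl chain. In the product the chain runs from the butyl group through O6, C8, O5 and O4 to H6. C8-O6 and O4-H6 form, O6-H6 breaks, and C8-O5 drops to a single bond.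

The forecaster pictured O6 attacking C8 in a single concerted event, with H6 handed over to O4. The forecaster reasoned that the formal positive charge on O5 should make C8 strongly electrophilic. It reasoned that the negative charge on O4 should make that atom basic. The forecaster thought that the two ends of partner A would then act as acceptor and base at once. The forecaster reasoned that the butyl chain should raise the nucleophilicity of O6 a little. It expected no penalty at C8, since that carbon bears only hydrogens. The forecaster reasoned that the step should release much energy, since a high-energy zwitterion would give way to ordinary single bonds. It concluded that the transition state should sit early. The forecaster expected C8-O6 to be still long at that point, well beyond a formed bond. It expected O4-H6 to be an unfinished bond as well, since H6 should have only begun to leave O6. The forecaster assumed that the partners would first form a complex with H6 already pointing at O4. It judged that the electronic change would be mainly neutralisation of charge and not rupture of bonds. The forecaster concluded that the barrier from that complex should therefore be kept down, and that the butyl chain should help here as well.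

The question of energy comes next. Unless something else is named, an energy here is an electronic energy at ωB97M-V/def2-TZVP on geometries from B3LYP-D3(BJ)/def2-SVP in the gas phase, and a barrier is counted from the complex of the two partners. For the whole step the calculation gives a -45.0 kcal/mol reaction energy in electronic energy between the minima at the two ends of the path at ωB97M-V/def2-TZVP//B3LYP-D3(BJ)/def2-SVP in the gas phase. How high is the saddle point on the way there? The barrier in electronic energy above the complex of the two partners in the gas phase, always with the saddle point and the minima on both sides as optimised at B3LYP-D3(BJ)/def2-SVP, comes to 3.0 kcal/mol at B3LYP-D3(BJ)/def2-SVP, 2.5 kcal/mol at PBE0-D3(BJ)/def2-TZVP, 4.4 kcal/mol at ωB97X-D/6-311+G(d,p), 4.4 kcal/mol at ωB97X-D/def2-TZVP and 2.3 kcal/mol at ωB97M-V/def2-TZVP. The blind forecast of 5.5 kcal/mol for the barrier in electronic energy above the complex of the two partners at ωB97M-V/def2-TZVP//B3LYP-D3(BJ)/def2-SVP in the gas phase was 3.2 kcal/mol too high.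

The geometry of the saddle point is the next question. The new carbon-oxygen contact stands in the optimised structure as C8-O6 at 2.05 Å at the transition state, against C8-O6 at 1.39 Å at the product end of the path. The blind forecast of 1.95 Å for C8-O6 at the transition state was 0.10 Å too short, which counts as a hit. On the side of the proton, the saddle point has O4-H6 at 1.58 Å, against O4-H6 at 0.97 Å at the product end of the path. The blind forecast of 1.40 Å for O4-H6 at the transition state was 0.18 Å too short. The bond that breaks runs from O6-H6 at 0.98 Å at the reactant end of the path to O6-H6 at 1.04 Å at the transition state.

What does each partner pay in distortion to reach this geometry? The electronic distortion energy of partner A at B3LYP-D3(BJ)/def2-SVP in the gas phase, 11.1 kcal/mol, is larger than that of partner B, 2.9 kcal/mol. The calculation sets against this an electronic interaction energy of -24.8 kcal/mol between the two distorted partners at the transition state at B3LYP-D3(BJ)/def2-SVP in the gas phase.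

The electrons come next. The bond orders are of Wiberg's kind, in the IAO basis and the charges are IAO charges, at B3LYP-D3(BJ)/def2-SVP. The alcohol oxygen carries a charge of -0.56 e on O6 at the reactant end of the path and a charge of -0.47 e on O6 at the transition state. The terminal oxygen of partner A carries a charge of -0.42 e on O4 at the reactant end of the path and a charge of -0.48 e on O4 at the transition state. At the attacked carbon the computed values are a charge of 0.04 e on C8 at the reactant end of the path and a charge of 0.11 e on C8 at the transition state. The migrating proton carries a charge of 0.32 e on H6 at the reactant end of the path and a charge of 0.33 e on H6 at the transition state.

The saddle point carries C8-O6 with a bond order of 0.31, O4-H6 with a bond order of 0.21 and O6-H6 with a bond order of 0.67. Beside them stands C8-O5 with a bond order of 1.46. Along the path the bonds change in one stage, and along the path O4-H6 and O6-H6 change together. How far has each bond come? C8-O6 stands at 29% of its change in bond order at the transition state. O4-H6 stands at 14% of its change in bond order, and O6-H6 stands at 14% of its change in bond order. On average the three forming and breaking bonds stand at 19% of their change in bond order. The blind forecast that the transition state would be early holds: the transition state is early.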